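Look at `[CH:9]#[N+:1][CH2-:5].CN(C)C(=O)[C:4](C)=[CH2:7]>>CN(C)C(=O)[C@@:4]1(C)[CH:9]=[N:1][CH2:5][CH2:7]1` and start with what sits on the reacting atoms: C9 bears one hydrogen, C5 bears two, C7 bears two, and C4 bears a methyl group and a dimethylamide group. The step drawn here, read from left to right, is a 1,3-dipolar cycloaddition of a nitrile ylide to an alkene.

What does the nitrile ylide consist of? You see three heavy atoms in a row, C9, N1 and C5, and nothing else beyond their hydrogens. C9 is joined to N1 by a triple bond, and N1 carries a formal positive charge. C5, the methylene end, is joined to N1 by a single bond and carries a formal negative charge. The molecule as a whole is neutral, with its two formal charges drawn on neighbouring atoms.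

And the alkene? Its double bond runs between C4 and C7. C7 is a bare methylene end. C4 is the substituted end, and the carbonyl carbon of the dimethylamide group is bonded directly to it. The nitrogen of that group carries two methyl groups.

Which bonds change? Two bonds form, each joining one end of the ylide to one end of the alkene. C9-C4 forms between the hydrogen-bearing carbon of the ylide and the substituted end of the alkene. C5-C7 forms between the two methylene ends. C4-C7 drops to a single bond.

What is new in the product? You now have a five-membered ring of C4, C9, N1, C5 and C7, and no formal charges remain. C9 bears its hydrogen and has a double bond to N1. C5 and C7 are ring methylene groups bonded to each other. C4 has four carbon neighbours: C9, C7, its methyl group and the carbonyl carbon, and it is drawn as a stereocentre.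

In this class two molecules meet at the saddle point; level, geometries and harmonic frequencies: B3LYP-D3(BJ)/def2-SVP; ideal gases, 298.15 K, 1 atm each; barriers count from the separated molecules. Added here are the changes in zero-point energy and thermal enthalpy and the entropy term, which is minus the temperature times the change in entropy. The barrier goes from 5.2 kcal/mol in electronic energy to 18.3 kcal/mol in free energy: by +13.1 kcal/mol. Two molecules become one unit at the saddle point, so free motion turns into vibration: the entropy term alone comes to +12.5 kcal/mol. Four in five of 104 counted reactions of the class show a correction from +12.6 kcal/mol to +13.8 kcal/mol, median +13.2 kcal/mol; here it lies inside that range. For a further reaction of the class: its electronic barrier plus 13.2 kcal/mol, margin 0.6 kcal/mol: enough in at least four of five counted reactions. This reaction's own sum, 18.4 kcal/mol, misses the computed 18.3 kcal/mol by 0.1 kcal/mol: inside the margin.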